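The bonds to be made in `CS/[CH:6]=[CH:1]/[CH:4]=[CH2:7].c1coc(C[CH:9]=[O:2])n1>>CS[C@H:6]1[CH:1]=[CH:4][CH2:7][O:2][C@@H:9]1Cc1ncco1` are C6-C9 and C7-O2. The drawing also rearranges the double bonds: C6-C1 drops to a single bond, C4-C7 drops to a single bond, C9-O2 drops to a single bond, and C1-C4 rises to a double bond. As drawn, from left to right, this step is a hetero-Diels-Alder reaction of a diene with a heterodienophile.

The methylthio group stands on C6, and C9 is the carbonyl carbon of the aldehyde, which carries a methylene linked to a five-membered ring of oxygen, nitrogen and three carbons. C7 is the unsubstituted methylene end of the diene, and it is joined to O2 in the product. That product has a six-membered ring running through C6, C1, C4, C7, O2 and C9.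

Between the two sides stands a saddle point of exo shape, its reacting atoms forming a ring of six atoms. That saddle point and the minima on both sides were optimised at B3LYP-D3(BJ)/def2-SVP in the gas phase; B3LYP/6-31G(d) and M06-2X/6-31G(d) are single points on those geometries. How high is the barrier at each of these levels? What is the energy of the step at each? By how much does each single-point barrier differ from that of the geometry's own level?

Unless something else is named, an energy here is an electronic energy at B3LYP-D3(BJ)/def2-SVP in the gas phase and a barrier is counted from the separated molecules. For the geometry's own level the calculation gives a barrier of 15.8 kcal/mol at B3LYP-D3(BJ)/def2-SVP in the gas phase, in electronic energy, above the separated molecules. The first single-point level yields a barrier of 27.1 kcal/mol at B3LYP/6-31G(d)//B3LYP-D3(BJ)/def2-SVP in the gas phase, in electronic energy, above the separated molecules. The second single-point level yields a barrier of 18.4 kcal/mol at M06-2X/6-31G(d)//B3LYP-D3(BJ)/def2-SVP in the gas phase, in electronic energy, above the separated molecules.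

Now the energy of the step as a whole. The geometry's own level gives a reaction energy of -28.4 kcal/mol at B3LYP-D3(BJ)/def2-SVP in the gas phase, in electronic energy, between the separate, relaxed molecules of the two sides. From the first single-point level comes a reaction energy of -18.2 kcal/mol at B3LYP/6-31G(d)//B3LYP-D3(BJ)/def2-SVP in the gas phase, in electronic energy, between the separate, relaxed molecules of the two sides. The second single-point level has a reaction energy of -35.4 kcal/mol at M06-2X/6-31G(d)//B3LYP-D3(BJ)/def2-SVP in the gas phase, in electronic energy, between the separate, relaxed molecules of the two sides.

Now the shifts in the barrier, in the same order of levels. Set against B3LYP-D3(BJ)/def2-SVP, B3LYP/6-31G(d)//B3LYP-D3(BJ)/def2-SVP raises the barrier, counted from the separated molecules, by 11.3 kcal/mol; both barriers are in electronic energy in the gas phase. Set against B3LYP-D3(BJ)/def2-SVP, M06-2X/6-31G(d)//B3LYP-D3(BJ)/def2-SVP raises the barrier, counted from the separated molecules, by 2.6 kcal/mol; both barriers are in electronic energy in the gas phase. Outside that comparison, ωB97M-V/def2-TZVP, which benchmarks usually find more accurate, gives this step a barrier of 22.7 kcal/mol and a reaction energy of -28.3 kcal/mol on the same geometries.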